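Which bonds change in `Fc1c(F)c(F)c([N+:5](=[CH2:9])[CH-:8]/[CH:7]=[CH:2]\[CH3:6])c(F)c1F>>Fc1c(F)c(F)c([N:5]([CH3:9])/[CH:8]=[CH:7]\[CH:2]=[CH2:6])c(F)c1F`, and how far does the barrier of this step depend on the kind of calculation?

The bond to be made is H6-C9, and the bond to be broken is H6-C6. As drawn, from left to right, this step is a [1,6] shift of hydrogen from a methyl group, cis to the dipole on the far carbon of the vinyl group, to the methylene end of a vinyl azomethine ylide, giving an N-methyl-1-aminodiene. The reactant `[CH2:9]=[N+:5]([CH-:8]/[CH:7]=[CH:2]\[CH3:6])c1c(F)c(F)c(F)c(F)c1F` is a neutral molecule with two formal charges: N5 carries the plus charge and C8 the minus charge. N5 bears three groups: C9, a methylene end joined to it by a double bond; C8, joined by a single bond; and a benzene ring with five fluorine atoms. C8 bears one hydrogen and is singly bonded to C7. C7 and C2 share a double bond, and each of them has one hydrogen. C6 is the methyl carbon on C2, and H6 is one of its three hydrogens. Counted along the chain, C6, C2, C7, C8, N5 and C9 make six atoms, with H6 on C6 at one end of that chain and C9 at the other.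

In the product `[CH2:6]=[CH:2]/[CH:7]=[CH:8]\[N:5]([CH3:9])c1c(F)c(F)c(F)c(F)c1F`, the former H6 is bonded to C9, which is now a methyl carbon on N5, and both formal charges are gone. C6-C2 rises to a double bond and C7-C8 rises to a double bond. N5-C9 drops to a single bond and C2-C7 drops to a single bond. C6 is now a methylene end with two hydrogens.

The geometries come from B3LYP-D3(BJ)/def2-SVP; the barriers, electronic energies in the gas phase, count from the reactant at its lowest located minimum. Between B3LYP-D3(BJ)/def2-SVP and ωB97M-V/def2-TZVP this step's barrier moves by +2.5 kcal/mol: from 3.8 kcal/mol to 6.3 kcal/mol. That move has a median of +2.3 kcal/mol in its class (127 steps computed alike) and runs from +1.2 kcal/mol to +3.3 kcal/mol in eight of ten: this step lies inside that span. What carries over to a next step computed alike is the barrier at B3LYP-D3(BJ)/def2-SVP plus the class's median, with an allowance of 1.1 kcal/mol, as an estimate of the barrier at ωB97M-V/def2-TZVP: for eight of ten or more of the counted steps the allowance was enough. Before anything is added, this step's two barriers stand 2.5 kcal/mol apart; the median puts the sum at 6.1 kcal/mol, a distance of 0.2 kcal/mol: within the allowance. The 127 steps counted include this step.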